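A forecaster handed these structures would look first at the chain of three atoms in one molecule and at the carbon-carbon double bond in the other. The step as drawn is `[CH2:4]=[NH+:6][CH2-:8].CC[CH:2]=[C:3](C)C>>CC[C@H:2]1[CH2:4][NH:6][CH2:8][C:3]1(C)C`. As drawn, from left to right, this step is a 1,3-dipolar cycloaddition of an azomethine ylide to an alkene. Partner A is `[CH2:4]=[NH+:6][CH2-:8]`, which bears C4, N6 and C8, and partner B is `CC[CH:2]=[C:3](C)C`, which bears C2 and C3.

In partner A, N6 stands between C4 and C8, two methylene ends, with a formal positive charge on N6 and a formal negative charge on C8. Partner B carries no formal charge; C2 bears an ethyl group and a hydrogen, and C3 bears two methyl groups. The drawn product is a ring of five atoms, made up of C2, C3, C4, C8 and N6, with the ethyl group still on C2 and both methyl groups still on C3. At the start, C4 and C2 lie in different molecules, as do C8 and C3. As drawn, C4-C2 forms and C8-C3 forms, while C2-C3 drops to a single bond and C4-N6 drops to a single bond.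

The forecaster judged the unsubstituted ylide to be a very reactive dipole with a small frontier-orbital gap to an ordinary alkene. That should make the intrinsic barrier low. The forecaster reasoned that the three alkyl groups on the alkene would work against this, with two of them on C3. It also expected a cost from the lost translational and rotational freedom on going from two partners to a single cyclic transition state. Both effects were expected to push the free-energy barrier up from the pre-reaction complex.

For the two forming bonds the forecaster expected clearly unequal progress. C2 should be the more accessible end because it carries only an ethyl group, so C4-C2 should run ahead. C3 should be the harder end because it bears two methyl groups, and C8-C3 should stay noticeably longer. The forecaster concluded that a reactive dipole and an electron-rich alkene would place the transition state on the early side. Both forming bonds should then still be long compared with the final single bonds. It pictured the alkene as only modestly pyramidalized at that point.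

Energies come next. In all that now follows, here the level is ωB97M-V/def2-TZVP//B3LYP-D3(BJ)/def2-SVP in the gas phase, energies are told in free energy (harmonic, 1 atm) and a barrier is measured from the complex of the two partners, save where something else is named. The calculation gives a barrier that comes to 12.5 kcal/mol above the complex of the two partners, in free energy (harmonic, 1 atm) at ωB97M-V/def2-TZVP//B3LYP-D3(BJ)/def2-SVP in the gas phase. The blind forecast of 20.0 kcal/mol for the barrier in free energy (harmonic, 1 atm) above the complex of the two partners at ωB97M-V/def2-TZVP//B3LYP-D3(BJ)/def2-SVP in the gas phase proved 7.5 kcal/mol too high. The path then runs on to the drawn ring, with a reaction energy of -57.7 kcal/mol between the minima at the two ends of the path, in free energy (harmonic, 1 atm) at ωB97M-V/def2-TZVP//B3LYP-D3(BJ)/def2-SVP in the gas phase.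

Reshaping the partners for the saddle point has its price, and the electronic distortion energy of partner B at B3LYP-D3(BJ)/def2-SVP in the gas phase, 7.6 kcal/mol, is larger than that of partner A, 6.5 kcal/mol. Opposite this stands an electronic interaction energy of -12.4 kcal/mol between the two distorted partners at the transition state at B3LYP-D3(BJ)/def2-SVP in the gas phase. Among the frontier orbitals of the separate partners, the gap from the HOMO of partner A to the LUMO of partner B at B3LYP-D3(BJ)/def2-SVP, 5.0 eV, is smaller than the gap from the HOMO of partner B to the LUMO of partner A at B3LYP-D3(BJ)/def2-SVP, 6.4 eV.

The computed transition state is endo, and its reacting atoms form a ring of five atoms. Its geometry shows C4-C2 measuring 2.50 Å at the transition state. The forecast of 2.20 Å for C4-C2 proved 0.30 Å too short. The other new bond shows C8-C3 measuring 2.46 Å. The forecast of 2.45 Å for C8-C3 proved 0.01 Å too short, which counts as a hit. The closed ring has C4-C2 measuring 1.55 Å at the product end of the path and C8-C3 measuring 1.55 Å.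

Bond orders describe the same saddle point, and the charges are IAO charges and the bond orders are of Wiberg's kind, in the IAO basis, at B3LYP-D3(BJ)/def2-SVP. The new bonds appear with a C4-C2 bond order of 0.25 at the transition state and a C8-C3 bond order of 0.24. Within the partners the structure shows a C4-N6 bond order of 1.34, a C2-C3 bond order of 1.61 and an N6-C8 bond order of 1.34. On average the two forming bonds stand at 24% of their change in bond order. C4-C2 and C8-C3 are about equally far along at the transition state, and the structure has a synchronicity of 1.00 at the transition state. Their progress is thus more even than forecast, without the clear lead expected for C4-C2. Along the path C4-C2 and C8-C3 change together, and the path has a single stage. How far along the path does the saddle point lie? The blind forecast that the transition state would be early holds: the transition state is early.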